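`O=C(c1ccc(O)cc1O)/[CH:7]=[CH:3]/[N:5]1[CH2:1][CH2:8][CH:9]([CH2:4]c2ccccc2)[CH2:6][CH2:2]1`

This molecule joins a benzene ring bearing two hydroxyl groups to a piperidine ring through a ketone and an alkene. The ketone carbon sits on the benzene ring, and the alkene C7-C3 runs from it to the ring nitrogen N5. A benzyl group hangs from C9 through C4, at the far end of the piperidine ring. Here it is: `O=C(c1ccc(O)cc1O)/[CH:7]=[CH:3]/[N:5]1[CH2:1][CH2:8][CH:9]([CH2:4]c2ccccc2)[CH2:6][CH2:2]1`. The part that moves is the ring path C2-C6-C9-C8-C1-N5. What happens here is a piperidine ring leaving its chair. In the chair, C4 on C9 is equatorial. Behind both energies and geometries stands a neural network potential, OrbMol v2.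

The forecaster began at N5, judging that its lone pair fed through the C3-C7 double bond into the ketone, which left the nitrogen almost flat and took any nitrogen inversion out of the motion. That flat corner, the forecaster reasoned, made the chair a little easier to distort than an all-carbon ring, as the torsions around N5 started less staggered and cost less to eclipse. The push-pull chain was expected to stay in the plane at N5 and ride along passively, with C1 and C2 meeting the vinyl hydrogens about as much in the boat as in the chair. The benzyl group on C9 was thought to find a pseudo-equatorial place in a twist-boat and add only a trifling penalty, part of it offset by weak contact between its phenyl ring and the ring hydrogens. The forecaster pictured the top of the climb as a half-chair-like form with the eclipsing gathered in the C6-C9-C8 stretch. The twist-boat end was placed well above the chair, though trimmed a little by the flat nitrogen.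

The potential approximates ωB97M-V/def2-TZVPD. The ring sets out as a chair and finishes as a boat-like form. The measure is gas-phase electronic energy, from the first minimum. The ring makes a climb of 6.0 kcal/mol to the saddle point. The path was followed from a single starting conformer. For the barrier the guess was 10.0 kcal/mol, 4.0 kcal/mol too high. Counted from the start, the final form is 3.1 kcal/mol higher. The forecast of 5.0 kcal/mol for end minus start proved 1.9 kcal/mol too high. That leaves 2.9 kcal/mol for the reverse step. The angle sum at N5 reads 360° at the transition state, against about 355° in the chair and about 360° in the boat-like form. The tilt about C3-N5, counted from flat, measures about 0° in the transition state. This is the first leg of a ring inversion; the way on to the other chair was not computed.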